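Which groups sit at the reacting atoms of `C/[N:5]=[N+:8](\C)[N-:2]c1ccc(Br)cc1.Br[C:9]#[CH:1]>>C[N:5]1[N:8](C)[N:2](c2ccc(Br)cc2)[CH:1]=[C:9]1Br`, and which bonds change there?

The step drawn here, read from left to right, is a 1,3-dipolar cycloaddition of an azimine to an alkyne.

In the azimine `C/[N:5]=[N+:8](\C)[N-:2]c1ccc(Br)cc1` three nitrogens stand in a chain, N5, N8, N2. N5 at one end carries a methyl group and is drawn with a double bond to N8. N8 in the middle carries a second methyl group and the formal positive charge. N2 at the other end carries the formal negative charge and a phenyl ring that has a bromine para to the nitrogen. In the alkyne `[CH:1]#[C:9]Br` the triple bond runs between C9, which carries a bromine, and C1, which carries a hydrogen.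

Two bonds form. N5-C9 joins the methyl-bearing end of the chain to the bromine-bearing carbon, and N2-C1 joins the aryl-bearing end to the hydrogen-bearing carbon. N5-N8 drops to a single bond, and C9-C1 drops to a double bond. The product `C[N:5]1[C:9](Br)=[CH:1][N:2](c2ccc(Br)cc2)[N:8]1C` is a five-membered ring in the sequence N5, N8, N2, C1, C9. N8 and N2 bear no formal charge there, and each of the three nitrogens has three neighbours. C9 has N5, C1 and bromine as its neighbours, and C1 has N2, C9 and hydrogen.

Every barrier is taken from the separated molecules; the geometries are those optimised in the gas phase, and a solvent model enters by single-point energies on them; all barriers rest on electronic energies from B3LYP-D3(BJ)/def2-SVP. For this step a barrier of 11.3 kcal/mol in the gas phase stands beside one of 12.6 kcal/mol in a conductor-like polarizable continuum model of toluene, a shift of +1.3 kcal/mol with the change of medium. With 406 steps of this class counted, this change of medium moves the barrier by +2.0 kcal/mol in the median; +0.8 kcal/mol to +3.3 kcal/mol covers eight of ten steps; this step, itself counted, lies within that span. When a further step of the class is taken up, its barrier in the gas phase plus 2.0 kcal/mol stands for the one in the conductor-like model of toluene, in most cases within 1.3 kcal/mol (so far does the span reach from its median); the margin takes up the spread of the shift: how near a continuum model comes to a real solvent is another matter; at 1.3 kcal/mol the margin is over half of the median's 2.0 kcal/mol: the rule says which way the barrier shifts rather than how far. Taking this step as the case, 11.3 kcal/mol plus 2.0 kcal/mol is 13.3 kcal/mol; computed in the conductor-like model of toluene, the barrier is 12.6 kcal/mol; the gap, 0.7 kcal/mol, lies inside the margin; with nothing added the gap would be 1.3 kcal/mol.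

How often such an estimate holds was counted on some computed cases of the class; for further cases it may hold less often.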